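`O=[S@:6](c1ccc(Cl)cc1)[O:7][CH2:5][C:8]#[CH:4]`

Question: which bonds change in this step, and what barrier does the calculation assign to it? As drawn, S6 carries a chlorophenyl ring, an oxo oxygen and O7, and O7 carries the methylene carbon C5 of a propargyl chain: `O=[S@:6](c1ccc(Cl)cc1)[O:7][CH2:5][C:8]#[CH:4]>>O=[S@@:6](c1ccc(Cl)cc1)([CH:4]=[C:8]=[CH2:5])=[O:7]`. As drawn, from left to right, this step is a [2,3] rearrangement of a propargyl sulfinate to an allenyl sulfone. In the reactant, C5 holds two hydrogens and is joined to the alkyne carbon C8, whose triple bond runs to C4, an alkyne end with one hydrogen. Chlorine stands para to S6 on the aryl ring. One bond forms and one breaks: C4-S6 forms, and C5-O7 breaks. At the saddle point, the reacting atoms C4, C8, C5, O7 and S6 form a ring of five atoms. C8-C5 rises to a double bond, C4-C8 drops from a triple to a double bond, and O7-S6 rises to a double bond. In the product, C8 is the middle carbon of the allene, with a methylene end at C5 and S6 on C4. S6 there carries two doubly bound oxygens, O7 and the oxo oxygen, along with the aryl ring and C4. Barriers are told in electronic energy, at B3LYP-D3(BJ)/def2-SVP; each barrier stands above the reactant at its lowest located minimum; nothing was optimised in a solvent model: the gas-phase geometries are kept, and the energy in such a model is computed on them as they are. This step's barrier is 32.5 kcal/mol in the gas phase and 30.7 kcal/mol in a conductor-like polarizable continuum model of acetonitrile; that makes a shift of -1.8 kcal/mol. With 79 steps of this class counted, the shift of the barrier has -1.9 kcal/mol as its median and -3.1 kcal/mol to -1.3 kcal/mol as the span of eight in ten; this step belongs to those counted and lies within that span. For a further step that belongs to this class, the barrier in the gas phase less 1.9 kcal/mol serves as the estimate of the one in the conductor-like model of acetonitrile; that estimate has a margin of 1.2 kcal/mol, the farthest that the span runs from its median; the margin speaks of the shift alone and leaves open whether the continuum model is right; more than half of the median shift is margin here (1.2 kcal/mol of 1.9 kcal/mol): the direction carries to a further step, the size much less so. For the step at hand, 32.5 kcal/mol less 1.9 kcal/mol gives 30.6 kcal/mol; in the conductor-like model of acetonitrile the calculation finds 30.7 kcal/mol, and that leaves 0.1 kcal/mol, inside the margin; without the 1.9 kcal/mol of the rule the gap is 1.8 kcal/mol.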